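`CC[N+:4](=[CH2:9])[O-:2].COC(=O)C[C:5]#[CH:8]`

Start, all of you, with the ring of five atoms in which the bonds change: O2, N4 and C9 belong to one partner, C5 and C8 to the other. Here is the reaction as drawn, and I want you to read it atom by atom: `CC[N+:4](=[CH2:9])[O-:2].COC(=O)C[C:5]#[CH:8]>>CC[N:4]1[CH2:9][CH:8]=[C:5](CC(=O)OC)[O:2]1`. As drawn, from left to right, this step is a 1,3-dipolar cycloaddition of a nitrone to an alkyne.

Take the partner `[CH2:9]=[N+:4]([O-:2])CC`. You see N4 carrying an ethyl group and a formal positive charge, O2 on N4 with a formal negative charge, and C9 as a methylene end joined to N4 by a double bond. Now the partner `[CH:8]#[C:5]CC(=O)OC`. C5 and C8 share a triple bond; C8 carries a hydrogen, and C5 carries a methylene group that leads on to the methyl ester group.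

Now read across the arrow to `CC[N:4]1[CH2:9][CH:8]=[C:5](CC(=O)OC)[O:2]1`. C9-C8 forms and O2-C5 forms, two new bonds, and these close the ring. C9-N4 drops to a single bond. C8-C5 drops to a double bond. Notice which ends meet: as drawn, C9 goes to the carbon with the hydrogen, and O2 goes to the carbon with the side chain. The formal charges on N4 and O2 are gone in the drawn product, and the ring there runs N4, C9, C8, C5, O2.

One convention for what comes next: unless something else is named, an energy here is an electronic energy at B3LYP-D3(BJ)/def2-SVP in the gas phase, and a barrier is counted from the complex of the two partners. By bond order is meant the Wiberg bond order in the IAO basis. The path runs in one stage.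

Put your finger on C9-C8 and O2-C5, the two bonds to watch: 2% into the stretch of the path in which the bonds change, the electronic energy at B3LYP-D3(BJ)/def2-SVP in the gas phase stands at 5.6 kcal/mol above the complex of the two partners; C9-C8 is 2.67 Å long (bond order 0.06), O2-C5 is 2.52 Å long (0.05).

Where does the transition state lie? The transition state lies at 40% of the stretch of the path in which the bonds change.

How high is the barrier you have to cross? The calculation gives a barrier in electronic energy above the complex of the two partners at B3LYP-D3(BJ)/def2-SVP in the gas phase that comes to 14.8 kcal/mol. Beside it stands a barrier in electronic energy above the complex of the two partners at ωB97M-V/def2-TZVP//B3LYP-D3(BJ)/def2-SVP in the gas phase that comes to 17.7 kcal/mol.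

How far along are the forming bonds at the transition state? At the transition state the two forming bonds stand, on average, at 32% of their change in bond order; under 40% counts as early and over 60% as late, so it is early; the per cent of the stretch measures something else, the place on the way.

And what do C9-C8 and O2-C5 look like at that point? 40% into the stretch of the path in which the bonds change, the electronic energy at B3LYP-D3(BJ)/def2-SVP in the gas phase stands at 14.8 kcal/mol above the complex of the two partners; C9-C8 is 2.16 Å long (bond order 0.36), O2-C5 is 2.16 Å long (0.29).

From the point at 40% of that stretch the energy has 56.6 kcal/mol yet to fall to the minimum at the product end of the path. For the whole step you get a reaction energy in electronic energy between the minima at the two ends of the path at B3LYP-D3(BJ)/def2-SVP in the gas phase that comes to -41.8 kcal/mol.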